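`Cl[C:9]([CH:3]=[C:6]=[O:5])=[O:8].FC(F)(F)[C:1]#[CH:4]>>FC(F)(F)[c:1]1[o:8][c:9](Cl)[cH:3][c:6](=[O:5])[cH:4]1`

`Cl[C:9]([CH:3]=[C:6]=[O:5])=[O:8].Cl[C:1]#[CH:4]>>Cl[c:9]1[cH:3][c:6](=[O:5])[cH:4][c:1](Cl)[o:8]1`

The two reactions shown share their class: either one, taken from left to right as drawn, is a [4+2] cycloaddition of an alpha-oxoketene with an alkyne to a 4H-pyran-4-one.

Both reactions start from the same alpha-oxoketene, in which O5 is double-bonded to C6, C6 is double-bonded to C3, and C3 is joined to C9, which carries O8 and a chlorine. Each adds a terminal alkyne, with C1 triple-bonded to C4 and a hydrogen on C4. On the right-hand side of each stands one molecule, a six-membered ring of C1, O8, C9, C3, C6 and C4. Two bonds are new there: O8-C1 forms and C6-C4 forms. No bond breaks outright. O8-C9 drops to a single bond, C3-C6 drops to a single bond, and C9-C3 rises to a double bond. C1-C4, a triple bond on the left, is a double bond on the right. The one group that differs stands on C1: a trifluoromethyl group in the trifluoromethyl member, a chlorine atom in the chloro member. On the left-hand side it is attached directly to an alkyne carbon whose bonds change. On the right-hand side it is on the same atom, now a ring carbon bonded to O8 and C4, so the chloro member's product has chlorines on C1 and C9, one on each side of O8.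

Lower means more negative or less positive, and a lower member is named only where the two differ by more than 1.0 kcal/mol; for both members the reaction energy is taken between the separate, relaxed molecules of the two sides, right-hand side less left-hand side; structures are not part of the comparison: reactants and products are those of B3LYP-D3(BJ)/def2-SVP, and so are the harmonic frequencies; the four reaction energies are computed at B3LYP-D3(BJ)/def2-SVP for the gas phase; in the free energies the temperature is 298.15 K and each molecule is an ideal gas at 1 atm; both reactions join two molecules into one; the entropy lost with the free motion of two molecules enters only the free energy, with a plus sign. The trifluoromethyl member's reaction energy in electronic energy amounts to -52.6 kcal/mol, the chloro member's to -54.4 kcal/mol; the difference comes to 1.8 kcal/mol, and the lower value belongs to the chloro member. The trifluoromethyl member has a reaction energy of -34.3 kcal/mol in free energy, the chloro member one of -36.9 kcal/mol, so that the chloro member lies 2.6 kcal/mol lower. The difference, the chloro member's reaction energy less the trifluoromethyl member's, is what a formal exchange would cost or give: the chloro member's reaction forwards together with the trifluoromethyl member's backwards. As the kind of energy changes, the trifluoromethyl member's reaction energy shifts by +18.3 kcal/mol, the chloro member's by +17.5 kcal/mol: the difference goes from -1.8 kcal/mol to -2.6 kcal/mol, a change of 0.8 kcal/mol. In this class, where 333 pairs of 229 reactions are counted, the median sizes are 18.8 kcal/mol for the shift of a reaction energy and 0.5 kcal/mol for the change of a difference; in eight pairs out of ten the change stays at 1.1 kcal/mol or less; of 217 pairs with a lower member in electronic energy, that member is still the lower in free energy in 201, the other one in none, and the call is too close in 16; that count includes this pair. If a further pair from the class is to be judged, the difference in electronic energy is kept as the estimate in free energy, with 1.1 kcal/mol either way covering eight cases out of ten; the ranking is kept in 201 of 217 ranked pairs; the 0.5 kcal/mol of a difference compares with 18.8 kcal/mol for a reaction energy on its own: at least double; agreement between the two settings is counted; the accuracy of the harmonic treatment is a separate matter. Carried over unchanged, this pair's difference would be off by 0.8 kcal/mol, within the 1.1 kcal/mol allowed; and the chloro member keeps the lower reaction energy from electronic energy to free energy.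

How often such an estimate holds was counted on some computed cases of the class; for further cases it may hold less often.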